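The hydrogen member: `[CH2:5]=[N+:1]=[N-:2].N#CC[C:9]#[CH:8]>>N#CC[C:9]1=[CH:8][N:2]=[N:1][CH2:5]1`. The tert-butyl member: `CC(C)(C)[CH:5]=[N+:1]=[N-:2].N#CC[C:9]#[CH:8]>>CC(C)(C)[C@@H:5]1[N:1]=[N:2][CH:8]=[C:9]1CC#N`. As drawn, from left to right, either reaction is a 1,3-dipolar cycloaddition of a diazo compound to an alkyne.

The single change sits on C5: the hydrogen member has two hydrogens on that carbon, and the tert-butyl member has one hydrogen and one tert-butyl group. In the hydrogen member the diazo compound is diazomethane; in the tert-butyl member it is the same diazo unit carrying that group. C5 is the carbon of the diazo unit, joined to N1, and N2 is its terminal nitrogen. Both members use the same partner, a terminal alkyne with a cyanomethyl group: C8 is the alkyne carbon bearing hydrogen, and C9 is the alkyne carbon bearing the cyanomethyl group. Two bonds form, C5-C9 and N2-C8, and none is drawn as breaking. C5-N1 drops to a single bond, and the C9-C8 triple bond is drawn as a double bond in the product. The tert-butyl group stands directly on C5, an atom that gains a bond. Each product is a five-membered ring of C5, N1, N2, C8 and C9, with a nitrogen-nitrogen double bond and a carbon-carbon double bond. C5 of the tert-butyl member's product is a stereocentre, and the hydrogen member's product has a methylene group there.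

The barriers are given at B3LYP-D3(BJ)/def2-SVP, in the gas phase, all of them; for either member a barrier is the height above the separated molecules; no structure is optimised anew for the other kind of energy: geometries and harmonic frequencies are those of B3LYP-D3(BJ)/def2-SVP; two barriers that lie 1.0 kcal/mol or less apart count as too close to call; for the free energies every molecule counts as an ideal gas at 1 atm and 298.15 K; from two separated molecules a barrier in free energy also counts the free motion that is lost when the two move as one at the saddle point, which the electronic energy leaves out. For the hydrogen member the barrier in electronic energy is 11.5 kcal/mol, for the tert-butyl member it is 8.9 kcal/mol, a gap of 2.6 kcal/mol with the tert-butyl member as the lower. In free energy, the hydrogen member has a barrier of 24.1 kcal/mol and the tert-butyl member one of 23.5 kcal/mol, a gap of 0.6 kcal/mol: too close to call. The barriers move by +12.6 kcal/mol for the hydrogen member and by +14.6 kcal/mol for the tert-butyl member between electronic energy and free energy; taken as the tert-butyl member's barrier less the hydrogen member's, the gap is -2.6 kcal/mol in electronic energy and -0.6 kcal/mol in free energy, a move of 2.0 kcal/mol. Taking the counted pairs of the class together, 327 pairs of 313 reactions, the sizes of the moves have these medians: 12.8 kcal/mol for a barrier, 0.6 kcal/mol for a gap; for eight of ten gaps the move is 1.1 kcal/mol or less; among the 226 pairs with a called gap in electronic energy the order is the same in free energy for 196, the other way round for none and too close to call for 30; this pair is one of those counted. Should a further pair of this class come up, the gap in free energy is usually found within 1.1 kcal/mol of the gap in electronic energy; a barrier by itself moves by 12.8 kcal/mol in the median, at least twice as far as a gap (0.6 kcal/mol); these numbers leave aside how near the harmonic treatment comes to the truth. With 2.0 kcal/mol, the move of this pair's gap lies beyond the allowance of 1.1 kcal/mol; the tert-butyl member has the lower barrier in electronic energy; in free energy the two are too close to call.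

How often such an estimate holds was counted on some computed cases of the class; for further cases it may hold less often.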